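Which groups sit on or next to the reacting atoms of `CC[N+:2](=[CH2:4])[O-:5].O=C1OC[CH:6]=[CH:1]1>>CC[N:2]1[CH2:4][C@@H:1]2C(=O)OC[C@@H:6]2[O:5]1`? As drawn, from left to right, this step is a 1,3-dipolar cycloaddition of a nitrone to an alkene.

In the nitrone `CC[N+:2](=[CH2:4])[O-:5]`, what does each reacting atom carry? N2 bears an ethyl group and a formal positive charge. C4 is a methylene end, with two hydrogens and a double bond to N2. O5 is bound to N2 alone and bears a formal negative charge.

And the alkene `O=C1OC[CH:6]=[CH:1]1`? It is an unsaturated lactone with a five-membered ring, which holds C1, C6, a methylene carbon, the ring oxygen and the carbonyl carbon. C1 and C6 each carry one hydrogen and share the carbon-carbon double bond. The lactone carbonyl group is bonded directly to C1. C6 is bonded to the ring methylene carbon, which in turn bears the ring oxygen.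

Which bonds change between these atoms? Two bonds form. C4-C1 forms from the methylene end of the nitrone to the alkene carbon beside the carbonyl group. O5-C6 forms from the nitrone oxygen to the alkene carbon beside the ring methylene. C4-N2 drops to a single bond, and C1-C6 drops to a single bond.

What is new in the product `CC[N:2]1[CH2:4][C@@H:1]2C(=O)OC[C@@H:6]2[O:5]1`? A new five-membered ring closes through N2, C4, C1, C6 and O5, and it shares C1 and C6 with the lactone. N2 keeps its ethyl group and carries no formal charge, and O5 carries none either. C1 and C6 are stereocentres, each with one hydrogen.

Electronic energies in the gas phase, barriers from the separated molecules; both levels on geometries from B3LYP-D3(BJ)/def2-SVP. The path computed for this step runs through the endo saddle point.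

At M06-2X/def2-TZVP this step's barrier is 9.5 kcal/mol, at ωB97M-V/def2-TZVP 8.9 kcal/mol: a move by -0.6 kcal/mol.

The class's own record, 299 steps computed alike: a median move of -0.7 kcal/mol, eight of ten from -1.3 kcal/mol to -0.2 kcal/mol: this step lies inside that span.

The barrier at M06-2X/def2-TZVP with the class's median added came within 0.6 kcal/mol of the barrier at ωB97M-V/def2-TZVP in eight of ten or more of these steps: allow for as much on a next step of the class.

On this step itself 9.5 kcal/mol with the median added gives 8.8 kcal/mol, 0.1 kcal/mol from the 8.9 kcal/mol at ωB97M-V/def2-TZVP: within that allowance.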